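Start with what the forecaster could see: the structures you are about to meet, the bond that changes and the question asked. What it could not see was any number from the calculation. So take the same view yourself: `c1cc(ccc1-c1cnc(o1)C1CC1)S(=O)(N[c:3]1[cH:5][cH:1]c(Br)cc1)=O.[CH3:2]>>C1(C=C[C:3](NS(=O)(=O)c2ccc(cc2)-c2cnc(C3CC3)o2)[C@@H:5]([CH3:2])[CH:1]=1)Br`

In kind, the step is an addition of a small carbon radical to a ring carbon of a six-membered aromatic ring.

What can you read off the drawing? The substrate carries the sulfonamide nitrogen on C3, and the bromine stands para to C3. C5 lies between C3 and C1, and the methyl carbon is C2. C5-C2 is the new bond. In the product, C3-C5 and C5-C1 drop to single bonds, and C5 carries both a hydrogen and the methyl group.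

What would you make of that with no computer at hand? The forecaster reasoned that the adduct would spread its unpaired electron over C3, C1 and the carbon para to C5. It thought the lone pair of the nitrogen on C3 could stabilise that radical. The forecaster argued that the sulfonyl group would weaken this donation. It thought the bromine would act mainly through a mild inductive effect. It judged C5 to be a little more reactive than a carbon of an unsubstituted ring.

How high should the barrier be? The forecaster reasoned that two contributions should add: an electronic barrier for the addition and an entropy penalty for joining two separated species into one.

And what should the transition state look like? The forecaster reasoned that this reactive alkyl radical would add exothermically, and it pictured an early transition state. It expected a mildly distorted ring and a long C5-C2 distance.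

Now turn to the calculation.

The zero is the isolated molecules, in gas-phase free energy (298 K and 1 atm, low modes treated after Grimme).

Coordinates and energies are those of a neural network potential named OrbMol v2.

How high is the climb? The methyl radical meets a barrier that comes to 18.7 kcal/mol. The blind guess of 17.0 kcal/mol for the barrier lies 1.7 kcal/mol under the calculated value. For the step as a whole, you get a -4.6 kcal/mol reaction energy between the isolated, relaxed molecules of both sides. One initial conformer stands behind the barrier.

What about the geometry? Look at the two ring bonds around the attacked carbon, where you find C3-C5 of length 1.39 Å at the path's start and C5-C1 measuring 1.39 Å at the reactant end of the path. Next come C3-C5 measuring 1.42 Å in the transition structure and C5-C1 measuring 1.41 Å in the transition structure. Then you reach C3-C5 measuring 1.50 Å at the product end and C5-C1 measuring 1.50 Å at the product end of the path.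

And the new bond? Here you read C5-C2 measuring 1.54 Å at the product end and C5-C2 measuring 2.19 Å at the transition state. The forecast of 2.30 Å for C5-C2 is 0.11 Å longer than the calculated value. The potential was built to copy ωB97M-V in def2-TZVPD. To match DFT on steps of this kind, the energy of the separated reactants was raised by four tenths of a kcal/mol.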